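`C[C@@H]1C[C:4](=[O:6])C2(CCN(C)CC2)O1.[IrH+:1]<-1<-2<-3<-4<-5([N:5](CC[NH2:7]5)S(=O)(=O)C)<-[c]5(C)[c]1([c-]4([c]2([c]53C)C)C)C>>C[C@@H]1C[C@H:4]([OH:6])C2(CCN(C)CC2)O1.[Ir+:1]<-1<-2<-3<-45([N:5](CC[NH:7]5)S(=O)(C)=O)<-[c]5([c]4(C)[c]3(C)[c-]1(C)[c]52C)C`. Start at the methyl group on the nitrogen of the six-membered ring. That ring shares its spiro carbon with a five-membered ring of four carbons and one oxygen, and this second ring holds the carbonyl carbon C4, with its oxygen O6, beside the spiro centre. The other molecule is the metal complex. Its chain starts at the sulfonyl group on N5, runs through two carbons to N7, which carries H7, and ends at Ir1, which carries H1. At the start Ir1 carries pentamethylcyclopentadienyl and a mesylated ethylenediamine. What happens here is the reduction of a carbonyl group by an iridium hydride and the amine bound beside it. By the drawing, C4-H1 and O6-H7 form while Ir1-H1 and N7-H7 break. A neural network potential named OrbMol v2 produced both energies and geometries. The whole is neutral, as the charges drawn on the metal and on its ring cancel, and at the start and at the end the two drawn molecules lie together as a single complex.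

The forecaster saw the drawing, the kind of step, the method and a note on the starting form, but no number. The forecaster took the electron-rich ring of methyl-bearing carbons to push the hydride H1 outward, and judged N7-H7 fairly acidic through its hold on the metal and the sulfonyl-bearing chelate. It pictured H1 passing to C4 and H7 to O6 through a cyclic outer-sphere arrangement, with the ketone staying off the iridium. A hydrogen bond from N7-H7 to O6 already polarised the carbonyl at the start, it reasoned, so hydride motion would define the saddle point and the proton would finish late or just afterwards. The forecaster reasoned that the spiro carbon and the ring methyl groups hindered approach and pushed its barrier up a little, while the ring oxygen drew electrons from the carbonyl and offset part of that. The gas phase, with nothing to stabilise separated charge, also weighed on its estimate. It judged the lost iridium-hydride bond roughly repaid by the new bonds to carbon and oxygen, with a little ring strain relieved, which made the step mildly uphill and the saddle point somewhat late.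

The calculation comes next, energies first. OrbMol v2 approximates ωB97M-V/def2-TZVPD, and a small network taught at this level on like steps corrected its electronic energies. Electronic energies hold no zero-point energy, while a hydrogen moves in this step. The measure is gas-phase electronic energy, from the starting form. The step demands a climb of 19.5 kcal/mol to the saddle point. One conformer and arrangement of the partners was followed, and a lower one may exist. On the barrier the forecaster said 11.0 kcal/mol, which is 8.5 kcal/mol too low. The end lies 2.3 kcal/mol above the start, and for the end minus the start the guess came to 4.0 kcal/mol, 1.7 kcal/mol too high.

The geometry follows. At the transition state the hydride lies nearer to carbon than to the metal but still bridges both, and the proton is on the move. C4-H1 is 1.24 Å at the transition state and 1.10 Å in the product form, and the guess for C4-H1 at the saddle, 1.50 Å, came out 0.26 Å too long. Ir1-H1 is 1.60 Å in the reactant form and 1.94 Å at the saddle, and the guess for Ir1-H1 at the saddle, 1.73 Å, was 0.21 Å too short. The angle Ir1-H1-C4 measures 151° at the transition state. In the reactant form N7-H7 is 1.02 Å, at the saddle point 1.13 Å, and the saddle-point length of O6-H7 is left out, as the method fixes it less well. O6-H7 is 0.98 Å in the product form. O6-C4 moves from 1.21 Å in the reactant form to 1.31 Å in the transition structure and to 1.41 Å in the product form. Ir1-N7 is 2.15 Å in the reactant form, 2.10 Å at the saddle and 1.98 Å in the product form, and Ir1-N5 goes from 2.11 Å in the reactant form to 2.09 Å in the transition state and to 2.02 Å in the product form.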